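I look at the azide first: `Clc1ccc([N:9]=[N+:5]=[N-:2])cc1`. N9 carries the phenyl ring with its chlorine. N5 sits in the middle of the chain and bears the formal plus charge. N2 is the terminal nitrogen, with no group on it and the formal minus charge. Now the alkyne: `C1CC1[C:1]#[CH:3]`. C1 bears the cyclopropyl ring. C3 bears one hydrogen. Each molecule has two different ends, so two pairings exist.

I draw one pairing: `Clc1ccc([N:9]=[N+:5]=[N-:2])cc1.C1CC1[C:1]#[CH:3]>>Clc1ccc(-[n:9]2[n:5][n:2][cH:3][c:1]2C2CC2)cc1`. N9-C1 forms and N2-C3 forms. The product is `Clc1ccc(-n2nncc2C2CC2)cc1`, with the cyclopropyl ring on the carbon bonded to the aryl nitrogen. I call this the substituted carbon at substituted nitrogen path. I draw the other pairing: `Clc1ccc([N:9]=[N+:5]=[N-:2])cc1.C1CC1[C:1]#[CH:3]>>Clc1ccc(-[n:9]2[n:5][n:2][c:1](C3CC3)[cH:3]2)cc1`. N9-C3 forms and N2-C1 forms, and the product is `Clc1ccc(-[n:9]2[cH:3][c:1](C3CC3)[n:2][n:5]2)cc1`. I call this the substituted carbon at terminal nitrogen path. Either way, N9, N5, N2, C1 and C3 close into one ring of five atoms.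

Which pairing has the lower barrier? Here is how the forecaster reasoned from the structures alone. The forecaster reasoned that cyclopropyl would act as a mild donor and raise the filled orbital of the alkyne. It reasoned that this orbital would have its larger coefficient on C3. The forecaster thought that the aryl ring would lower the empty orbital of the azide and, mistakenly, that its larger lobe would sit on N9; in an azide that lobe sits on the terminal nitrogen, N2. From that mistaken premise, the forecaster judged that the best frontier match would be C3 with N9. The forecaster argued that closing C1 onto N9 would bring the two ring substituents side by side. The forecaster expected that the substituted carbon at terminal nitrogen path would have the lower barrier, and it guessed a size for the gap.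

Energies are given in electronic energy at ωB97M-V/def2-TZVP//B3LYP-D3(BJ)/def2-SVP in the gas phase and a barrier is counted from the separated molecules, unless something else is named. The blind forecast that the substituted carbon at terminal nitrogen path would have the lower barrier does not hold: the barrier in electronic energy above the separated molecules at ωB97M-V/def2-TZVP//B3LYP-D3(BJ)/def2-SVP in the gas phase on the substituted carbon at terminal nitrogen path, 20.3 kcal/mol, is higher than that on the substituted carbon at substituted nitrogen path, 19.2 kcal/mol. On the size of the gap, the blind forecast of 1.5 kcal/mol for the gap by which the substituted carbon at terminal nitrogen path would lie below the other, both barriers taken in electronic energy above the separated molecules at ωB97M-V/def2-TZVP//B3LYP-D3(BJ)/def2-SVP in the gas phase, came out 2.6 kcal/mol too large.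

I commit to the comparison now. The substituted carbon at substituted nitrogen path is favoured over the substituted carbon at terminal nitrogen path, of the paths computed. Put as one number, the barrier in electronic energy above the separated molecules at ωB97M-V/def2-TZVP//B3LYP-D3(BJ)/def2-SVP in the gas phase of the substituted carbon at terminal nitrogen path lies 1.1 kcal/mol above that of the substituted carbon at substituted nitrogen path.

Next I read each transition state on its own. Bond orders are Wiberg bond orders in the IAO basis, at B3LYP-D3(BJ)/def2-SVP. I take up the substituted carbon at substituted nitrogen path. N9-C1 stands at 18% of its change in bond order at the transition state of the substituted carbon at substituted nitrogen path, and N2-C3 stands at 26% of its change in bond order. I move to the substituted carbon at terminal nitrogen path. N9-C3 stands at 22% of its change in bond order at the transition state of the substituted carbon at terminal nitrogen path, and N2-C1 stands at 23% of its change in bond order. At the transition state of the substituted carbon at terminal nitrogen path, N2-C1 and N9-C3 are about equally far along.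

Now I put the two transition states next to each other. The mean share of their change in bond order that the two forming bonds have made at the transition state of the substituted carbon at substituted nitrogen path, 22%, and that at the transition state of the substituted carbon at terminal nitrogen path, 22%, are about the same. The synchronicity at the transition state of the substituted carbon at terminal nitrogen path, 0.98, is larger than that at the transition state of the substituted carbon at substituted nitrogen path, 0.83. As for their place on the path, the transition state is early in both paths.

What about the two products? The reaction energy in electronic energy between the separate, relaxed molecules of the two sides at ωB97M-V/def2-TZVP//B3LYP-D3(BJ)/def2-SVP in the gas phase on the substituted carbon at substituted nitrogen path, -71.5 kcal/mol, and that on the substituted carbon at terminal nitrogen path, -72.3 kcal/mol, are about the same.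

One more pair of barriers belongs here. The barrier in electronic energy above the separated molecules at B3LYP-D3(BJ)/def2-SVP in the gas phase on the substituted carbon at terminal nitrogen path, 14.8 kcal/mol, is higher than that on the substituted carbon at substituted nitrogen path, 13.1 kcal/mol.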